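Two bonds form between `CO[c:9]1[cH:1][cH:4]o[cH:3]1` and `COC(=O)OC[CH:2]=[O:5]`: one from C2 to a ring carbon and one from O5 to a second ring carbon. C2-O5 drops to a single bond in every path. The ring carbons on offer are C3, which is bonded to C9, the carbon that bears the methoxy group, and C4, which is bonded to C1. Both are bonded to the ring oxygen. Pairing C2 with C4 and O5 with C3 gives the para paths, drawn as `CO[c:9]1[cH:1][cH:4]o[cH:3]1.COC(=O)OC[CH:2]=[O:5]>>COC(=O)OC[C@@H:2]1[C@H:4]2O[C@H:3]([C:9](OC)=[CH:1]2)[O:5]1`. Pairing C2 with C3 and O5 with C4 gives the meta paths, drawn as `CO[c:9]1[cH:1][cH:4]o[cH:3]1.COC(=O)OC[CH:2]=[O:5]>>COC(=O)OC[C@@H:2]1[C@H:3]2O[C@H:4]([CH:1]=[C:9]2OC)[O:5]1`. Each pairing comes in an endo and an exo form: four paths from the same two molecules. Each path ends at its own product: `COC(=O)OC[C@H:2]1[O:5][C@@H:3]2O[C@H:4]1[CH:1]=[C:9]2OC` for endo para, `COC(=O)OC[C@H:2]1[O:5][C@H:4]2[CH:1]=[C:9](OC)[C@@H:3]1O2` for endo meta, `COC(=O)OC[C@H:2]1[O:5][C@H:3]2O[C@@H:4]1[CH:1]=[C:9]2OC` for exo para and `COC(=O)OC[C@H:2]1[O:5][C@@H:4]2[CH:1]=[C:9](OC)[C@H:3]1O2` for exo meta. Within the five-membered ring, C1-C4 drops to a single bond, C3-C9 drops to a single bond, and C9-C1 rises to a double bond. At each transition state the reacting atoms form a ring of six atoms.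

Two questions are open. How far has each new bond come at each transition state? How high does each barrier stand above the shared starting point?

By bond order is meant the Wiberg bond order in the IAO basis, at B3LYP-D3(BJ)/def2-SVP. Along the endo para path, C4-C2 has covered 64% of the way to its product bond order at the transition state of the endo para path, while C3-O5 has covered 38% of the way to its product bond order. Along the endo meta path, C3-C2 has covered 71% of the way to its product bond order at the transition state of the endo meta path, while C4-O5 has covered 33% of the way to its product bond order. The exo para path has its own pair of values: C4-C2 has covered 64% of the way to its product bond order at the transition state of the exo para path, while C3-O5 has covered 39% of the way to its product bond order. Along the exo meta path, C3-C2 has covered 66% of the way to its product bond order at the transition state of the exo meta path, while C4-O5 has covered 35% of the way to its product bond order.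

Now the heights of the four barriers. The setting, unless another is named: electronic energy, ωB97M-V/def2-TZVP//B3LYP-D3(BJ)/def2-SVP, the gas phase, with a barrier measured from the separated molecules. The calculation places the four paths in rising order of the barrier in electronic energy above the separated molecules at ωB97M-V/def2-TZVP//B3LYP-D3(BJ)/def2-SVP in the gas phase: the endo meta path, 14.6 kcal/mol; the exo meta path, 16.2 kcal/mol; the endo para path, 21.6 kcal/mol, and the exo para path, 22.0 kcal/mol, about the same. Between the endo and exo forms of the meta pairing, the endo meta path is favoured over the exo meta path, of the paths computed, and the barrier in electronic energy above the separated molecules at ωB97M-V/def2-TZVP//B3LYP-D3(BJ)/def2-SVP in the gas phase of the endo meta path lies 1.6 kcal/mol below that of the exo meta path. Within the endo form, the barrier in electronic energy above the separated molecules at ωB97M-V/def2-TZVP//B3LYP-D3(BJ)/def2-SVP in the gas phase of the endo meta path lies 7.0 kcal/mol below that of the endo para path. The series spans a range of 7.4 kcal/mol between the lowest and the highest value of the barrier in electronic energy above the separated molecules at ωB97M-V/def2-TZVP//B3LYP-D3(BJ)/def2-SVP in the gas phase in the series.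

What of the products, set against the separated starting molecules? The four reactions line up in rising order of the reaction energy in electronic energy between the separate, relaxed molecules of the two sides at ωB97M-V/def2-TZVP//B3LYP-D3(BJ)/def2-SVP in the gas phase: the endo meta path, -7.4 kcal/mol, and the exo meta path, -7.2 kcal/mol, and the exo para path, -6.7 kcal/mol, about the same; the endo para path, -5.0 kcal/mol.

What sets the transition states apart? As for the place along the path, the transition state is central in all four paths. How evenly do the two new bonds move? The four paths stand in rising order of the synchronicity at the transition state: the endo meta path, 0.63; the exo meta path, 0.69; the endo para path, 0.75, and the exo para path, 0.75, about the same. Which new bond has moved further in each path? In the meta pairing, C3-C2 is further along than C4-O5 at the transition state of the endo meta path, and at the transition state of the exo meta path, C4-O5 is less advanced than C3-C2. In the para pairing, at the transition state of the endo para path, C3-O5 is less advanced than C4-C2, and at the transition state of the exo para path, C3-O5 is less advanced than C4-C2.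

A second set of barriers stands beside these. The endo para path has a 19.0 kcal/mol barrier in electronic energy above the separated molecules at B3LYP-D3(BJ)/def2-SVP in the gas phase on the endo para path. The endo meta path has a 9.8 kcal/mol barrier in electronic energy above the separated molecules at B3LYP-D3(BJ)/def2-SVP in the gas phase on the endo meta path. The exo para path has a 19.8 kcal/mol barrier in electronic energy above the separated molecules at B3LYP-D3(BJ)/def2-SVP in the gas phase on the exo para path. The exo meta path has a 14.5 kcal/mol barrier in electronic energy above the separated molecules at B3LYP-D3(BJ)/def2-SVP in the gas phase on the exo meta path.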